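`N[c:9]1c(O)[nH][cH:4][cH:3]1`

The bonds of this step change inside a ring of three atoms: C3, C4 and the hydrogen H3. C3 and C4 are neighbours in the five-membered ring of the reactant, `N[c:9]1c(O)[nH][cH:4][cH:3]1`, and H3 passes from one carbon to the other. The product is `N[C:9]1=[C-:3][CH2:4]N[C+]1O`.

What do the drawn structures say about the bonds? H3 sits on C3 in the reactant, and C3-H3 breaks. In the product the same hydrogen sits on C4, and C4-H3 forms. C4 already carries one hydrogen of its own, so it ends as a methylene carbon next to the ring nitrogen. C3 is left with no hydrogen and is drawn with a negative charge, while the carbon that bears the hydroxyl group is drawn with a positive charge. C9, the carbon that bears the amino group, is the other ring neighbour of C3.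

Three questions are open. Where on the path does the transition state lie? How do the two bonds to H3 stand relative to each other there? How high is the barrier?

Two conventions come before any number. On bonds and charges, the bond orders are of Wiberg's kind, in the IAO basis and the charges are IAO charges. On energies, unless something else is named, an energy here is an electronic energy at B3LYP-D3(BJ)/def2-SVP in the gas phase, and a barrier is counted from the minimum at the reactant end of the path.

Where is H3 near the reactant end of the path? The thing to look at is its distance to each of the two carbons. The calculation gives this much: 21% into the stretch of the path in which the bonds change, the electronic energy at B3LYP-D3(BJ)/def2-SVP in the gas phase stands at 53.2 kcal/mol above the minimum at the reactant end of the path; C4-H3 is 1.58 Å long (bond order 0.14), C3-H3 is 1.18 Å long (0.79).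

Does the hydrogen pause anywhere on its way across? According to the calculation, the path runs in one stage.

Where is the top of the path? In the calculation, the transition state lies at 52% of the stretch of the path in which the bonds change. Measured on the bonds themselves, judged by how far the bond changes have come, the transition state is central.

How do the two bonds to H3 stand at that top? The calculation finds that at the transition state, C3-H3 and C4-H3 are about equally far along. The midpoints of the two changes can be placed on the path as well: C3-H3 is half changed at 46% of the stretch of the path in which the bonds change, and C4-H3 is half changed at 50% of that stretch.

How high is the top? The calculation gives a 67.2 kcal/mol barrier in electronic energy above the minimum at the reactant end of the path at B3LYP-D3(BJ)/def2-SVP in the gas phase. With the second functional on the same geometries it gives a 64.4 kcal/mol barrier in electronic energy above the minimum at the reactant end of the path at ωB97M-V/def2-TZVP//B3LYP-D3(BJ)/def2-SVP in the gas phase.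

What does the molecule look like beyond the top, toward the product end? The same two distances are again the thing to look at, now with the energy that goes with them. The calculation places the hydrogen as follows: 76% into the stretch of the path in which the bonds change, the electronic energy at B3LYP-D3(BJ)/def2-SVP in the gas phase stands at 61.7 kcal/mol above the minimum at the reactant end of the path; C4-H3 is 1.16 Å long (bond order 0.76), C3-H3 is 1.62 Å long (0.15).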